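`COC(=O)O[C@H:9]1[CH2:1][C:3](OC)=[N:6]1`

Both reactants are four-membered rings of C1, C3, N6 and C9, drawn with a double bond between C3 and N6 and a methoxy group on C3: `COC(=O)O[C@H:9]1[CH2:1][C:3](OC)=[N:6]1` and `CO[C:3]1=[N:6][C@H:9](C2OCCO2)[CH2:1]1`. C1 is a ring methylene, and C9 is a ring carbon with one hydrogen and one further group. That group is the one difference. In the methoxycarbonyloxy member an oxygen joins C9 to the carbonyl carbon of the group; in the other member C9 is joined to a saturated ring carbon that bears two oxygens. In the step, C1-C9 breaks, C1-C3 rises to a double bond, N6-C9 rises to a double bond, and C3-N6 drops to a single bond. The change of group sits directly on an atom that loses a bond.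

The forecaster reasoned that C9 would take on p character as C1-C9 stretched. It reasoned that the oxygen lone pair of the methoxycarbonyloxy member would feed into that carbon and should stabilise the transition state. The carbonyl was expected to weaken this donation without removing it. The forecaster judged the acetal carbon of the other member to be close to a plain alkyl group, with no lone pair on the atom bonded to C9. Such a group should give the breaking bond no help of this kind, and its two oxygens might even withdraw electrons from C9. The forecaster concluded that the methoxycarbonyloxy member would have the lower barrier, and it guessed the size of the gap between the two.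

Barriers are counted from the reactant at its lowest located minimum; unless something else is named they are given in electronic energy, in the gas phase, at ωB97M-V/def2-TZVP//B3LYP-D3(BJ)/def2-SVP. The blind forecast that the methoxycarbonyloxy member would have the lower barrier holds: the barrier in electronic energy above the reactant at its lowest located minimum at ωB97M-V/def2-TZVP//B3LYP-D3(BJ)/def2-SVP in the gas phase for the 1,3-dioxolan-2-yl member, 41.4 kcal/mol, is higher than that for the methoxycarbonyloxy member, 33.8 kcal/mol. On the size of the difference, the blind forecast of 5.0 kcal/mol for the gap by which the methoxycarbonyloxy member would lie below the other, both barriers taken in electronic energy above the reactant at its lowest located minimum at ωB97M-V/def2-TZVP//B3LYP-D3(BJ)/def2-SVP in the gas phase, came out 2.6 kcal/mol too small. Across the change of group on C9, the barrier in electronic energy above the reactant at its lowest located minimum at ωB97M-V/def2-TZVP//B3LYP-D3(BJ)/def2-SVP in the gas phase of the methoxycarbonyloxy member lies 7.6 kcal/mol below that of the 1,3-dioxolan-2-yl member.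

Each transition state can now be examined at the two ends of the breaking bond. The charges are IAO charges and the bond orders are of Wiberg's kind, in the IAO basis, at B3LYP-D3(BJ)/def2-SVP. The atom that carries the changed group is C9, and at the saddle point the charge on C9 at the transition state of the 1,3-dioxolan-2-yl member, 0.04 e, is more negative than that at the transition state of the methoxycarbonyloxy member, 0.23 e. The other end of the breaking bond is C1, which carries -0.41 e on C1 at the transition state of the methoxycarbonyloxy member and -0.39 e on C1 at the transition state of the 1,3-dioxolan-2-yl member. On the position along the path, the transition state is central in both members.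

The step ends in the open-chain products `[CH2:1]=[C:3](/[N:6]=[CH:9]/OC(=O)OC)OC` and `[CH2:1]=[C:3](/[N:6]=[CH:9]/C1OCCO1)OC`, each with N6 doubly bonded to C9 and a methylene end on C3. The reaction energy in electronic energy between the separate, relaxed molecules of the two sides at ωB97M-V/def2-TZVP//B3LYP-D3(BJ)/def2-SVP in the gas phase for the methoxycarbonyloxy member, 6.5 kcal/mol, is lower than that for the 1,3-dioxolan-2-yl member, 9.1 kcal/mol. Finally, the barrier in electronic energy above the reactant at its lowest located minimum at B3LYP-D3(BJ)/def2-SVP in the gas phase for the 1,3-dioxolan-2-yl member, 38.1 kcal/mol, is higher than that for the methoxycarbonyloxy member, 29.8 kcal/mol.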